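`CCC[C:2]#[N+:4][S-:6].CS[C:8](C)=[CH2:5]>>CCC[C:2]1=[N:4][S:6][C@@:8](C)(SC)[CH2:5]1`

`CCC[C:2]#[N+:4][S-:6].C[C:8](C)=[CH2:5]>>CCC[C:2]1=[N:4][S:6][C:8](C)(C)[CH2:5]1`

As drawn, from left to right, either reaction is a 1,3-dipolar cycloaddition of a nitrile sulfide to an alkene.

A single group separates the two reactions: in the methylthio member C8 of the alkene carries a methylthio group, and in the methyl member the same atom carries a second methyl group. This varied group sits directly on C8, an atom that gains a bond in the reaction. The rest of each alkene is common to both members: C8 bears one further methyl group and is double-bonded to C5, a terminal methylene carbon. The other reactant is also common to both, a nitrile sulfide with a propyl chain on C2, a triple bond from C2 to N4, a formal positive charge on N4 and a formal negative charge on S6. In both members two new bonds form: C2-C5 joins the nitrile carbon to the methylene end, and S6-C8 joins the sulfur to the substituted alkene carbon. No bond breaks entirely. C2-N4 is drawn triple in the reactant and double in the product, and C5-C8 drops to a single bond. Each product is a five-membered ring containing nitrogen and sulfur. In the methylthio product C8 is drawn as a stereocentre, while in the methyl product it carries two identical methyl groups.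

The barriers are told in electronic energy, in the gas phase; which barrier is the lower is said only for gaps over 1.0 kcal/mol; either member's barrier starts from the separated molecules; one set of geometries, from B3LYP-D3(BJ)/def2-SVP, serves both levels. At B3LYP-D3(BJ)/def2-SVP the calculation gives 2.1 kcal/mol for the methylthio member and 6.0 kcal/mol for the methyl member, a gap of 3.9 kcal/mol with the methylthio member as the lower. The methylthio member's barrier stands at 5.4 kcal/mol and the methyl member's at 9.1 kcal/mol at B3LYP-D3(BJ)/def2-TZVP; the methylthio member's is the lower by 3.7 kcal/mol. Between B3LYP-D3(BJ)/def2-SVP and B3LYP-D3(BJ)/def2-TZVP the two barriers move by +3.3 kcal/mol (the methylthio member) and +3.1 kcal/mol (the methyl member); the gap between the two, counted as the methyl member's barrier less the methylthio member's, changes from +3.9 kcal/mol to +3.7 kcal/mol, by 0.2 kcal/mol. With 522 pairs of 364 reactions of this class counted, a barrier's move has a median size of 2.7 kcal/mol, a gap's move one of 0.4 kcal/mol, and eight of ten gaps move by no more than 0.8 kcal/mol; among the 284 pairs with a called gap at B3LYP-D3(BJ)/def2-SVP the order is the same at B3LYP-D3(BJ)/def2-TZVP for 254, the other way round for none and too close to call for 30; this pair is one of those counted. For a further pair of this class, the gap at B3LYP-D3(BJ)/def2-SVP stands for the gap at B3LYP-D3(BJ)/def2-TZVP, give or take 0.8 kcal/mol in eight cases of ten; a barrier by itself moves by 2.7 kcal/mol in the median, at least twice as far as a gap (0.4 kcal/mol); what is counted is how the change of level carries through a pair, not the error of either level. Here the gap moves by 0.2 kcal/mol and so lies within the 0.8 kcal/mol that eight of ten keep; the pair's order holds: the methylthio member has the lower barrier at B3LYP-D3(BJ)/def2-SVP and at B3LYP-D3(BJ)/def2-TZVP.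

How often such an estimate holds was counted on some computed cases of the class; for further cases it may hold less often.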